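The acetyl member: `CC(=O)[N-:4]/[N+:5](C)=[N:3]/C.c1csc([C:1]#[CH:2])c1>>CC(=O)[N:4]1[N:5](C)[N:3](C)[C:1](c2cccs2)=[CH:2]1`. The methoxycarbonyl member: `COC(=O)[N-:4]/[N+:5](C)=[N:3]/C.c1csc([C:1]#[CH:2])c1>>COC(=O)[N:4]1[N:5](C)[N:3](C)[C:1](c2cccs2)=[CH:2]1`.

The pair shown is made of two reactions of a single class: from left to right as drawn, a 1,3-dipolar cycloaddition of an azimine to an alkyne each time.

One change separates the two: the group on N4 is acetyl in the acetyl member and methoxycarbonyl in the methoxycarbonyl member. Each group is joined to N4 through a carbonyl carbon, and that carbon carries a methyl group in the acetyl member and a methoxy group in the methoxycarbonyl member.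

Left-hand side, both members: two separate molecules. One is the azimine, an open chain of three nitrogens in the order N3, N5, N4, with a double bond between N3 and N5, a formal plus on N5 and a formal minus on N4. The other is the alkyne: C1 and C2 joined by a triple bond, a thiophene ring on C1 and a hydrogen on C2. Right-hand side, both members: one molecule, with a five-membered ring of N4, N5, N3, C1 and C2 and no formal charges.

Two new bonds stand on the right: N3-C1 and N4-C2. N3-N5 drops to a single bond. C1-C2 is a triple bond on the left and a double bond on the right. No pair of atoms bonded on the left comes apart.

N4 is one end of the new bond N4-C2, so the changed group sits directly on an atom whose bonds change: on the end of the chain on the left, on a ring nitrogen on the right. The methyl or methoxy end lies on the carbonyl carbon, next to N4, on both sides.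

The four numbers rest on the structures optimised at B3LYP-D3(BJ)/def2-SVP; the reaction energies compared are electronic ones, for the gas phase; for both members the reaction energy is taken between the separate, relaxed molecules of the two sides, right-hand side less left-hand side; a difference of 1.0 kcal/mol or less is too close to call; above that, the lower reaction energy is the more negative or less positive one.

For the reaction energy at B3LYP-D3(BJ)/def2-SVP the calculation returns -68.6 kcal/mol for the acetyl member and -66.1 kcal/mol for the methoxycarbonyl member: the acetyl member is lower in reaction energy by 2.5 kcal/mol.

The reaction energies at B3LYP-D3(BJ)/def2-TZVP are -58.8 kcal/mol (the acetyl member) and -56.6 kcal/mol (the methoxycarbonyl member): a difference of 2.2 kcal/mol, and the acetyl member lies lower.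

The difference, the methoxycarbonyl member's reaction energy less the acetyl member's, is what a formal exchange would cost or give: the methoxycarbonyl member's reaction forwards together with the acetyl member's backwards.

The shifts from B3LYP-D3(BJ)/def2-SVP to B3LYP-D3(BJ)/def2-TZVP are +9.8 kcal/mol (the acetyl member) and +9.5 kcal/mol (the methoxycarbonyl member); with its sign, the difference is +2.5 kcal/mol before and +2.2 kcal/mol after the change, 0.3 kcal/mol apart.

In this class, where 570 pairs of 377 reactions are counted, a pair's difference changes by a median of 1.1 kcal/mol, against 9.5 kcal/mol for a reaction energy alone, both as sizes; in eight pairs out of ten the change is 1.8 kcal/mol or less; ranking is possible at B3LYP-D3(BJ)/def2-SVP for 447 pairs: at B3LYP-D3(BJ)/def2-TZVP the ranking comes out the same in 411, opposite in none, too close to call in 36; this pair was itself counted.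

For a pair of the class that was not counted, the difference at B3LYP-D3(BJ)/def2-TZVP can be put equal to the one at B3LYP-D3(BJ)/def2-SVP, a rule that is off by 1.8 kcal/mol or less eight times out of ten; the lower member stays the lower in 411 of 447 pairs that can be ranked; for a single reaction energy the median shift is 9.5 kcal/mol, two times the difference's 1.1 kcal/mol or more; the counts compare one setting with the other and give no verdict on either level.

This pair's own difference changes by 0.3 kcal/mol between the two settings, within the rule's 1.8 kcal/mol; and the acetyl member keeps the lower reaction energy from B3LYP-D3(BJ)/def2-SVP to B3LYP-D3(BJ)/def2-TZVP.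

How often such an estimate holds was counted on some computed cases of the class; for further cases it may hold less often.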